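`CC(C)O[C:9]1=[CH:2][S:3][C:6](C)(C)[CH:1]=[CH:8]1`

Two methyl groups sit on C6, the saturated ring carbon bonded to S3, and an isopropoxy group sits on C9, the ring carbon double-bonded to C2. C2 in turn is bonded to S3. The other ring double bond joins C1, next to C6, with C8, next to C9. The step as drawn is `CC(C)O[C:9]1=[CH:2][S:3][C:6](C)(C)[CH:1]=[CH:8]1>>CC(C)O/[C:9]([CH:2]=[S:3])=[CH:8]/[CH:1]=[C:6](C)C`. As drawn, from left to right, this step is a six-electron ring opening of a 2H-thiopyran, in which the bond from sulfur to the saturated ring carbon breaks, to an open-chain thiocarbonyl compound with a cis middle double bond.

Which bonds change? S3-C6 breaks. S3-C2 rises to a double bond, C6-C1 rises to a double bond and C8-C9 rises to a double bond. C1-C8 drops to a single bond and C9-C2 drops to a single bond.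

What should the path look like? The forecaster reasoned that the ring electrons would shift through a single cyclic transition state. It expected one concerted stage with no intermediate. The forecaster thought the two methyl groups on C6 would make S3-C6 easier to stretch. The forecaster argued that a carbon-sulfur π bond would be weak beside the single bond it would replace, and that the step should be uphill. It reasoned that an uphill path should have its transition state displaced toward the product side, with S3-C6 already long. The forecaster concluded that the transition state would be late. It judged that the barrier should cost less than a homolysis and more than an ordinary pyran ring opening, because the open form would be so high in energy.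

Here the level is B3LYP-D3(BJ)/def2-SVP in the gas phase, energies are told in electronic energy and a barrier is measured from the minimum at the reactant end of the path, save where something else is named. By bond order is meant the Wiberg bond order in the IAO basis. Take the bond S3-C6: 25% into the stretch of the path in which the bonds change, the electronic energy at B3LYP-D3(BJ)/def2-SVP in the gas phase stands at 16.1 kcal/mol above the minimum at the reactant end of the path; S3-C6 is 2.20 Å long (bond order 0.77).

Where does the transition state lie? The transition state is reached at 65% of the stretch of the path in which the bonds change. The blind forecast that the transition state would be late holds: at the transition state the breaking bond stands at 68% of its change in bond order; under 40% counts as early and over 60% as late, so it is late; the per cent of the stretch measures something else, the place on the way.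

How high is the climb to it? The calculation gives a barrier of 33.0 kcal/mol at ωB97M-V/def2-TZVP//B3LYP-D3(BJ)/def2-SVP in the gas phase, in electronic energy, above the minimum at the reactant end of the path. Beside it stands a barrier of 24.1 kcal/mol at B3LYP-D3(BJ)/def2-SVP in the gas phase, in electronic energy, above the minimum at the reactant end of the path. The blind forecast of 27.0 kcal/mol for the barrier in electronic energy above the minimum at the reactant end of the path at B3LYP-D3(BJ)/def2-SVP in the gas phase proved 2.9 kcal/mol too high.

In how many stages do the bonds change? The blind forecast that the path would run in one stage holds: along the path the bonds change in one stage.

Now S3-C6 once more: 75% into the stretch of the path in which the bonds change, the electronic energy at B3LYP-D3(BJ)/def2-SVP in the gas phase stands at 23.7 kcal/mol above the minimum at the reactant end of the path; S3-C6 is 2.64 Å long (bond order 0.23). The path goes on beyond the point at 75% of that stretch: the energy there is still 6.8 kcal/mol above the minimum at the product end of the path. The whole step carries a 16.9 kcal/mol reaction energy at B3LYP-D3(BJ)/def2-SVP in the gas phase, in electronic energy, between the minima at the two ends of the path.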